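Look at `CC[c:5]1[cH:3][cH:12][c:9]([O:6][CH2:2][CH:7]=[CH2:1])[cH:8][cH:11]1`. The allyl group hangs on oxygen: O6 joins the ring carbon C9 to the methylene carbon C2, C2 is bonded to C7, and C7 carries the terminal methylene C1 through a double bond. Beside C9 stands the ring carbon C12, which bears a hydrogen and is joined to C3 on its other side. The ethyl group sits on C5, across the ring from C9.

Which bonds must change? C12-C1 forms and O6-C2 breaks. C9-O6 rises to a double bond, C2-C7 rises to a double bond, and C7-C1 drops to a single bond. C12 ends up as a saturated ring carbon holding its hydrogen and the allyl group, and C9 as a ketone carbon. The product is drawn as `[CH2:2]=[CH:7][CH2:1][C@H:12]1[CH:3]=[C:5](CC)[CH:11]=[CH:8][C:9]1=[O:6]` on the chair path and `[CH2:2]=[CH:7][CH2:1][C@@H:12]1[CH:3]=[C:5](CC)C=C[C:9]1=[O:6]` on the boat path, two structures that are mirror images; the configuration drawn at C12 is arbitrary, as each path gives both enantiomers. The paths share these bonds and go by the shape of their transition states: one is the chair path, the other the boat path.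

What should the shape do to the barrier? The forecaster reasoned that the ethyl group was too remote to count for much, and that the comparison would rest on the reacting atoms alone. A chair should keep the two three-atom halves of the array staggered and let both ends overlap evenly. A boat would eclipse those halves and bring C7 close to C9. The forecaster argued that the rigid ring would penalise the boat as well, and that the unsubstituted allyl group would offer nothing to cancel this. The forecaster expected that the chair path would have the lower barrier, and it guessed a figure for the gap between the two.

Unless something else is named, an energy here is an electronic energy at ωB97M-V/def2-TZVP on geometries from B3LYP-D3(BJ)/def2-SVP in the gas phase, and a barrier is counted from the reactant at its lowest located minimum. For the order of the two barriers, the blind forecast that the chair path would have the lower barrier holds: the barrier in electronic energy above the reactant at its lowest located minimum at ωB97M-V/def2-TZVP//B3LYP-D3(BJ)/def2-SVP in the gas phase on the boat path, 45.0 kcal/mol, is higher than that on the chair path, 40.1 kcal/mol. The blind forecast of 4.0 kcal/mol for the gap by which the chair path would lie below the other, both barriers taken in electronic energy above the reactant at its lowest located minimum at ωB97M-V/def2-TZVP//B3LYP-D3(BJ)/def2-SVP in the gas phase, came out 0.9 kcal/mol too small, which counts as a hit.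

How far have the bonds come at each transition state? Bond orders are Wiberg bond orders in the IAO basis, at B3LYP-D3(BJ)/def2-SVP. Take the chair path. The optimised structure has C12-C1 at 2.21 Å and O6-C2 at 2.13 Å at the chair transition state. Of this bond pair, O6-C2 is further along than C12-C1 at the chair transition state.

Now the boat path. The calculation finds C12-C1 at 2.28 Å and O6-C2 at 2.21 Å at the boat transition state. Here too, O6-C2 is further along than C12-C1 at the boat transition state.

With both saddle points in hand, what can be said of the two paths? The chair path is favoured over the boat path, of the paths computed, and the barrier in electronic energy above the reactant at its lowest located minimum at ωB97M-V/def2-TZVP//B3LYP-D3(BJ)/def2-SVP in the gas phase of the boat path lies 4.9 kcal/mol above that of the chair path.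

How is the change in bonding shared at each saddle point? The mean share of their change in bond order that the two forming and breaking bonds have made at the chair transition state, 54%, and that at the boat transition state, 55%, are about the same. As for how evenly the two bonds move, the synchronicity at the chair transition state, 0.72, is larger than that at the boat transition state, 0.65. The transition state is central in both paths.

What of the two sides of the reaction? The reaction energy in electronic energy between the separate, relaxed molecules of the two sides at ωB97M-V/def2-TZVP//B3LYP-D3(BJ)/def2-SVP in the gas phase on the chair path, 8.4 kcal/mol, and that on the boat path, 8.4 kcal/mol, are about the same. A second pair of barriers also comes out of the calculation, and the barrier in electronic energy above the reactant at its lowest located minimum at B3LYP-D3(BJ)/def2-SVP in the gas phase on the chair path, 34.3 kcal/mol, is lower than that on the boat path, 37.9 kcal/mol.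

Does the C12-C1 distance at the transition state go along with the barrier here?

In this pair the lower barrier in electronic energy above the reactant at its lowest located minimum at ωB97M-V/def2-TZVP//B3LYP-D3(BJ)/def2-SVP in the gas phase goes with the shorter C12-C1 distance at the transition state.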